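Begin at the reactant end of the path, before any bond has started to change. The molecule there is `O=[N+]([O-])c1ccc([C:4]([O:5][CH2:3][CH:8]=[CH2:6])=[S:7])cc1`, and I read it the way I read any substrate, one atom at a time. C4 is the carbon to watch: it is double-bonded to sulfur S7, single-bonded to oxygen O5, and attached to a benzene ring. That ring has a nitro group at the para position, opposite C4. O5 carries the allyl chain. C3 is the methylene on oxygen, C8 is the middle carbon of the chain, and C6 is the terminal methylene, joined to C8 by the double bond. The step as drawn is `O=[N+]([O-])c1ccc([C:4]([O:5][CH2:3][CH:8]=[CH2:6])=[S:7])cc1>>O=[N+]([O-])c1ccc([C:4](=[O:5])[S:7][CH2:6][CH:8]=[CH2:3])cc1`. As drawn, from left to right, this step is a concerted [3,3] rearrangement of an O-allylic thiono compound to the S-allylic thiolo compound.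

Now compare the two ends atom by atom. In the product, `[CH2:3]=[CH:8][CH2:6][S:7][C:4](=[O:5])c1ccc([N+](=O)[O-])cc1`, sulfur S7 has picked up the terminal methylene of the chain, so S7-C6 is a new bond. Oxygen O5 has let go of the chain, so O5-C3 breaks. The rest of the skeleton shifts around those two bonds. At the carbonyl end, C4-O5 rises to a double bond, and S7-C4 drops to a single bond. Along the chain, C3-C8 rises to a double bond, and C8-C6 drops to a single bond. The allyl chain has therefore turned end for end: C6 is now the methylene on sulfur, and C3 is now the terminal methylene of the double bond. C4 now carries a carbon-oxygen double bond where the reactant had a carbon-sulfur double bond.

Next, what sits on the reacting atoms. C3 and C6 each bear two hydrogens on both sides of the arrow, and C8 bears one hydrogen, so the chain carries no substituent at all. C4 bears the benzene ring, and the ring is the same on both sides of the arrow, with its nitro group opposite C4. At the saddle point the reacting atoms S7, C4, O5, C3, C8 and C6 form a ring of six atoms, and that ring has the boat shape.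

A bond's progress is the share made of its change in Wiberg bond order from end to end of the path; the energies, electronic, in the gas phase, at B3LYP-D3(BJ)/def2-SVP, count from the minimum at the reactant end of the path. 26.8 kcal/mol is the barrier, -10.7 kcal/mol the reaction energy. At the saddle point S7-C6 measures 2.56 Å (bond order 0.32) and O5-C3 measures 1.91 Å (bond order 0.42). The 205 steps of its class, computed alike, have a median of 42% for how far the two forming and breaking bonds have come at the saddle point, and eight of ten lie between 40% and 44%; here it is 43% on the mean: this step lies at the upper edge of that span, within a point of its end. These steps split at their median reaction energy, -11.7 kcal/mol: the more downhill half has its saddle points at a median of 41%, the other half at 43%: 2 points apart, the more downhill half the less far along, but step by step the tie is weak (a correlation of +0.47 between reaction energy and progress; under +0.50): in this class the two halves do not part clearly; this step is of the less downhill half. Three classes computed alike, in the order of their median reaction energies, each with that median and with the median of how far the bonds have come at its saddle points: a 1,3-dipolar cycloaddition of a nitrile sulfide to a nitrile, 61 steps: -51.8 kcal/mol, 19%; this step's class, 205 steps: -11.7 kcal/mol, 42%; a retro-hetero-Diels-Alder loss of sulfur dioxide from a sultine to a diene, 276 steps: +7.3 kcal/mol, 55%. Of every 100 steps of this step's class 0 have the bond in S7-C6's place further along at the saddle point, 77 the one in O5-C3's place, and in 23 the two are level or no call can be made; in this step O5-C3 is the further along. A next step of this step's class has 2 points to allow for around the class's median: eight of ten or more of its steps keep within that.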